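`COc1ccc([C:4]2([N+:2](=[O:6])[O-:5])CC[CH2:8]2)cc1>>COc1ccc([C:4]2=[CH:8]CC2)cc1.[N:2](=[O:6])[OH:5]`

`Fc1c(F)c(F)c([C:4]2([N+:2](=[O:6])[O-:5])CC[CH2:8]2)c(F)c1F>>[O:6]=[N:2][OH:5].Fc1c(F)c(F)c([C:4]2=[CH:8]CC2)c(F)c1F`

Each of the two reactions drawn here, read from left to right, is a five-centre loss of nitrous acid from a nitroalkane.

Same skeleton in both: a cyclobutane, a four-membered carbon ring, with one ring carbon carrying two substituents, a nitro group and an aryl ring. That quaternary ring carbon is C4. The nitro nitrogen bound to it is N2, with its oxygens O5 and O6. C8 is a ring methylene bonded directly to C4, and H8 is one of its two hydrogens.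

The bond changes are the same for the 4-methoxyphenyl member and the pentafluorophenyl member. O5 picks up H8: H8-O5 forms and H8-C8 breaks. C4-N2 breaks as well, which takes the whole nitrogen unit off the ring. C8-C4 rises to a double bond.

The one thing changed is the aryl ring on C4. In the 4-methoxyphenyl member it is a benzene ring with a methoxy group at the position opposite the bond to C4, and hydrogens on the other four free positions. In the pentafluorophenyl member all five free positions carry fluorine. Either way the group sits directly on C4, a reacting atom, and neither the methoxy group nor any fluorine takes part in a bond change.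

Each reaction gives two molecules: nitrous acid, with the former H8 now on O5, and a cyclobutene that still bears the aryl ring on C4.

A gap is called only where it is larger than 1.0 kcal/mol; every barrier below is an electronic energy in the gas phase; for either member a barrier is the height above the reactant at its lowest located minimum; the energies at both levels rest on the geometries optimised at B3LYP-D3(BJ)/def2-SVP.

At B3LYP-D3(BJ)/def2-SVP the barrier is 41.2 kcal/mol for the 4-methoxyphenyl member and 42.0 kcal/mol for the pentafluorophenyl member: 0.8 kcal/mol apart, and so too close to call.

The 4-methoxyphenyl member comes to a barrier of 38.4 kcal/mol at B3LYP-D3(BJ)/def2-TZVP, the pentafluorophenyl member to one of 39.5 kcal/mol: the 4-methoxyphenyl member has the lower barrier, by 1.1 kcal/mol.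

Set against B3LYP-D3(BJ)/def2-SVP, B3LYP-D3(BJ)/def2-TZVP moves the 4-methoxyphenyl member's barrier by -2.8 kcal/mol and the pentafluorophenyl member's by -2.5 kcal/mol; the gap, the pentafluorophenyl member's barrier less the 4-methoxyphenyl member's, goes from +0.8 kcal/mol to +1.1 kcal/mol: a move of 0.3 kcal/mol.

Among 88 counted pairs that 93 reactions of the class form, the sizes of the moves have these medians: 1.6 kcal/mol for a barrier, 0.4 kcal/mol for a gap; for eight of ten gaps the move is 0.6 kcal/mol or less; where the gap is called at B3LYP-D3(BJ)/def2-SVP, in 46 pairs, the order holds at B3LYP-D3(BJ)/def2-TZVP in 40, turns in none and is too close to call in 6; the class's count takes in this pair too.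

If a further pair of this class is in question, the gap at B3LYP-D3(BJ)/def2-TZVP is usually found within 0.6 kcal/mol of the gap at B3LYP-D3(BJ)/def2-SVP; a barrier by itself moves by 1.6 kcal/mol in the median, at least twice as far as a gap (0.4 kcal/mol); how true either level is lies outside these numbers.

This pair's gap moves by 0.3 kcal/mol, within the allowance of 0.6 kcal/mol; at B3LYP-D3(BJ)/def2-SVP the two are too close to call; at B3LYP-D3(BJ)/def2-TZVP the 4-methoxyphenyl member has the lower barrier.

How often such an estimate holds was counted on some computed cases of the class; for further cases it may hold less often.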